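The ring of atoms in which the bonds change belongs to the saddle point of this step, drawn with its labels as `C[C:7](O)=[O:2].C/[CH:9]=[CH:5]/N>>C[C:7]1(O)[O:2][CH:5](N)[CH:9]1C`. This step is classed by the bonds that change in it: a carbon-carbon bond forms, a carbon-oxygen bond forms, a carbon-carbon double bond becomes a single bond and a carbon-oxygen double bond becomes a single bond; the other members are steps that start from two molecules, taken from a public data set and computed anew, that share this pattern. The sorting looks at the changing bonds and at which of them share an atom, at nothing beyond in the molecules; the members hold up to 10 non-hydrogen atoms.

At the saddle point the reacting atoms C7, O2, C5 and C9 form a ring of four atoms. Two of these atoms come from each molecule. One molecule is acetic acid, `C[C:7](=[O:2])O`: C7 is its carboxyl carbon, bearing a methyl group and a hydroxyl group and doubly bonded to O2. The other molecule, `C/[CH:9]=[CH:5]/N`, is a three-carbon alkene with a double bond between C5 and C9. Here C9 bears a methyl group and one hydrogen, C5 bears an amino group and one hydrogen, and the methyl and amino groups are drawn trans across the double bond. The new bonds join the two molecules crosswise: the carboxyl carbon C7 bonds to the methyl-bearing C9, and the carbonyl oxygen O2 bonds to the amino-bearing C5. C7-C9 forms, O2-C5 forms, C5-C9 drops to a single bond, and C7-O2 drops to a single bond. The product, `C[CH:9]1[CH:5](N)[O:2][C:7]1(C)O`, is a saturated four-membered ring of three carbons and one oxygen. Its C7 now holds two oxygens by single bonds, the hydroxyl oxygen and O2, while its C5 holds O2 and the amino nitrogen.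

Both barriers count from the separated molecules, at B3LYP-D3(BJ)/def2-SVP, with geometries and harmonic frequencies of that level, as ideal gases at 298.15 K and 1 atm each; in this class two molecules meet at the saddle point. To the electronic barrier are added the changes in zero-point energy and thermal enthalpy and the entropy term, which is minus the temperature times the change in entropy. A correction of +14.0 kcal/mol leads from this step's barrier of 40.6 kcal/mol in electronic energy to 54.6 kcal/mol in free energy. The entropy term alone comes to +13.9 kcal/mol: at the saddle point two molecules move as one unit, and free motion has turned into vibration. Over 181 counted steps of the class: a median correction of +13.7 kcal/mol, +12.1 kcal/mol to +15.3 kcal/mol for four in five; this step's correction lies inside that range. A margin of 1.6 kcal/mol around the electronic barrier plus 13.7 kcal/mol took in at least four in five of these steps: keep it for a further step. 40.6 kcal/mol plus 13.7 kcal/mol makes 54.3 kcal/mol; computed: 54.6 kcal/mol; the gap, 0.3 kcal/mol, lies inside the margin.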